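A student asks: how high is the barrier of this step, and how far does the number differ from one level of theory to the next?

Start with the drawing: `CC/[CH:6]=[N+:2](/C)[O-:4].CO/[CH:5]=[CH:8]/C#N>>CC[C@H:6]1[N:2](C)[O:4][C@@H:8](C#N)[C@@H:5]1OC`. On the left, C6 carries an ethyl group and a hydrogen and is double-bonded to N2. N2 carries a methyl group and the positive formal charge, and it is bonded to O4, which has the negative formal charge. In the other molecule, C5 carries a methoxy group, C8 carries a cyano group, and a double bond joins the two. On the right, C6 is joined to C5 and O4 to C8, so a five-membered ring closes through C6, N2, O4, C8 and C5. Two bonds form, C6-C5 and O4-C8. C6-N2 drops to a single bond, and C5-C8 drops to a single bond.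

The step drawn here, read from left to right, is a 1,3-dipolar cycloaddition of a nitrone to an alkene.

At the saddle point the reacting atoms form a ring of five atoms, in the exo arrangement. That saddle point and the minima on both sides were optimised at B3LYP-D3(BJ)/def2-SVP, and every other level below is a single point on those geometries. What is the barrier at the geometry's own level? What do the other levels give for it, and for the reaction energy? How large is each shift?

What follows is electronic energy at B3LYP-D3(BJ)/def2-SVP in the gas phase, with each barrier counted from the separated molecules, wherever nothing else is named. The climb to the saddle point comes out as a 12.4 kcal/mol barrier in electronic energy above the separated molecules at B3LYP-D3(BJ)/def2-SVP in the gas phase.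

The first single point gives a 21.0 kcal/mol barrier in electronic energy above the separated molecules at B3LYP/def2-SVP//B3LYP-D3(BJ)/def2-SVP in the gas phase. The second yields an 18.2 kcal/mol barrier in electronic energy above the separated molecules at B3LYP-D3(BJ)/def2-TZVP//B3LYP-D3(BJ)/def2-SVP in the gas phase. Next in the series stands a 17.4 kcal/mol barrier in electronic energy above the separated molecules at M06-2X/6-311+G(d,p)//B3LYP-D3(BJ)/def2-SVP in the gas phase. The fourth single point gives a 20.1 kcal/mol barrier in electronic energy above the separated molecules at M06-2X/def2-TZVP//B3LYP-D3(BJ)/def2-SVP in the gas phase. The series closes with an 18.4 kcal/mol barrier in electronic energy above the separated molecules at ωB97M-V/def2-TZVP//B3LYP-D3(BJ)/def2-SVP in the gas phase.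

Now the two ends of the step, reactants and product. The series opens with a reaction energy of -17.4 kcal/mol in electronic energy between the separate, relaxed molecules of the two sides at B3LYP-D3(BJ)/def2-SVP in the gas phase. Then come a reaction energy of -9.6 kcal/mol in electronic energy between the separate, relaxed molecules of the two sides at B3LYP/def2-SVP//B3LYP-D3(BJ)/def2-SVP in the gas phase and a reaction energy of -10.5 kcal/mol in electronic energy between the separate, relaxed molecules of the two sides at B3LYP-D3(BJ)/def2-TZVP//B3LYP-D3(BJ)/def2-SVP in the gas phase. The next two entries are a reaction energy of -22.6 kcal/mol in electronic energy between the separate, relaxed molecules of the two sides at M06-2X/6-311+G(d,p)//B3LYP-D3(BJ)/def2-SVP in the gas phase and a reaction energy of -20.2 kcal/mol in electronic energy between the separate, relaxed molecules of the two sides at M06-2X/def2-TZVP//B3LYP-D3(BJ)/def2-SVP in the gas phase. The series closes with a reaction energy of -22.8 kcal/mol in electronic energy between the separate, relaxed molecules of the two sides at ωB97M-V/def2-TZVP//B3LYP-D3(BJ)/def2-SVP in the gas phase.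

That leaves the shifts of the barrier, taken in the order of the single points. For the first, in electronic energy in the gas phase, the change from B3LYP-D3(BJ)/def2-SVP to B3LYP/def2-SVP//B3LYP-D3(BJ)/def2-SVP raises the barrier, counted from the separated molecules, by 8.6 kcal/mol. For the second, in electronic energy in the gas phase, the change from B3LYP-D3(BJ)/def2-SVP to B3LYP-D3(BJ)/def2-TZVP//B3LYP-D3(BJ)/def2-SVP raises the barrier, counted from the separated molecules, by 5.8 kcal/mol. For the third, in electronic energy in the gas phase, the change from B3LYP-D3(BJ)/def2-SVP to M06-2X/6-311+G(d,p)//B3LYP-D3(BJ)/def2-SVP raises the barrier, counted from the separated molecules, by 5.0 kcal/mol. For the fourth, in electronic energy in the gas phase, the change from B3LYP-D3(BJ)/def2-SVP to M06-2X/def2-TZVP//B3LYP-D3(BJ)/def2-SVP raises the barrier, counted from the separated molecules, by 7.7 kcal/mol. For the fifth, in electronic energy in the gas phase, the change from B3LYP-D3(BJ)/def2-SVP to ωB97M-V/def2-TZVP//B3LYP-D3(BJ)/def2-SVP raises the barrier, counted from the separated molecules, by 6.0 kcal/mol.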